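At the transition state of `C[C:1]#[N+:8][O-:2].COC(=O)[C:6]#[C:4]C(F)(F)F>>COC(=O)[c:6]1[c:1](C)[n:8][o:2][c:4]1C(F)(F)F`, the reacting atoms form a ring of five: C1, N8 and O2 from the nitrile oxide, C4 and C6 from the alkyne. In the nitrile oxide `C[C:1]#[N+:8][O-:2]`, a methyl group stands on C1, C1 is triply bonded to N8, N8 bears the formal positive charge, and O2, attached to N8, bears the formal negative charge. The alkyne `COC(=O)[C:6]#[C:4]C(F)(F)F` holds a carbon-carbon triple bond between C6 and C4, with the methyl ester group on C6 and the trifluoromethyl group on C4. The two ends of this triple bond carry different groups, and the reaction as drawn joins the carbon end of the nitrile oxide to the ester-bearing carbon and its oxygen end to the carbon with the trifluoromethyl group. The new connections are C1-C6 and O2-C4, so two bonds form, one carbon-carbon and one carbon-oxygen. Nothing leaves: every atom of both partners reappears in the product `COC(=O)[c:6]1[c:1](C)[n:8][o:2][c:4]1C(F)(F)F`. That product is an isoxazole as drawn. Going round its ring, C1 with its methyl group is bonded to N8, N8 to O2, O2 to C4 with its trifluoromethyl group, C4 to C6 with its ester group, and C6 back to C1. The formal charges on N8 and O2 are gone, and the product is drawn neutral at every atom. The methyl group, the ester group and the trifluoromethyl group pass into the product unchanged as drawn. What does it take to reach that transition state?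

Each number in a solvent rests on single points at the gas-phase geometries, in electronic energy at B3LYP-D3(BJ)/def2-SVP, and is set against the gas phase; the barrier is counted from the complex of the two partners; up to 0.5 kcal/mol counts as about the same. For this step the calculation gives a barrier of 12.7 kcal/mol in the gas phase. For acetonitrile, the conductor-like model leaves the barrier unchanged to the tenth of a kcal/mol; SMD lowers it by 0.1 kcal/mol: both count as about the same as in the gas phase. For toluene, the conductor-like model lowers the barrier by 0.1 kcal/mol; SMD raises it by 0.3 kcal/mol: both count as about the same as in the gas phase. Acetonitrile and toluene leave the barrier about where the other does, 0.1 kcal/mol apart, both in the conductor-like model. By charge is meant the IAO charge.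

The labelled atoms are, as drawn, the methyl-bearing carbon C1, the nitrogen N8 and the oxygen O2 of the nitrile oxide, and the alkyne carbons C6 and C4; at them C1-C6 and O2-C4 form, C1-N8 and C6-C4 go from triple bonds to double bonds in the ring of the product, and N8-O2 stands as a single bond on both sides of the drawing. The labelled atoms bear about as much charge, whatever its sign, at the transition state as at the reactant end of the path. Of every 100 steps computed alike whose labelled atoms bear about as much charge, signs aside, at the transition state, acetonitrile in the conductor-like model lowers the barrier in 51, leaves it about the same in 33 and raises it in 16: this step is one of the 33 with about the same barrier; in SMD acetonitrile leaves this step's barrier about the same.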